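The question is which bonds change in this step, what stands at each reacting atom, and what barrier the step carries. In `C[B:9](C)[CH2:1]/[CH:5]=[CH:3]/F>>C[B:9](C)[C@H:3](F)[CH:5]=[CH2:1]`, the boron atom B9 carries two methyl groups and the methylene carbon C1, while a fluorine atom and one hydrogen sit on C3 at the other end of the three-carbon chain. As drawn, from left to right, this step is a 1,3-borotropic shift of an allylboron compound.

The reactant is a single neutral open-chain molecule, and so is the product: the two are isomers, neither holds a ring, and no atom bears a formal charge. B9 has three carbon substituents, the two methyl groups and C1, and so stands three-coordinate. C1 is a methylene carbon with two hydrogens, joined to B9 on one side and to C5 on the other. C5 bears one hydrogen and is joined to C3 by the double bond of the chain. Across that double bond C1 and the fluorine on C3 stand trans as drawn. The two methyl groups stay on B9 from left to right, the fluorine stays on C3, and the hydrogen on C5 stays in place.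

Four bonds change. The B9-C3 bond forms and the B9-C1 bond breaks, so boron trades one end of the chain for the other. C1-C5 rises to a double bond, and C5-C3 drops to a single bond. New in the product is the bond from boron to C3, which now bears boron, fluorine, hydrogen and C5, four different groups, drawn as one enantiomer. C1 is now a terminal methylene carbon, doubly bonded to C5.

Barriers from the reactant at its lowest located minimum, in electronic energy, in the gas phase, on geometries optimised at B3LYP-D3(BJ)/def2-SVP. This step's barrier reads 14.8 kcal/mol at M06-2X/def2-TZVP and 16.3 kcal/mol at ωB97M-V/def2-TZVP, a move by +1.5 kcal/mol. The class's own record, 131 steps computed alike: a median move of +1.5 kcal/mol, eight of ten from +1.2 kcal/mol to +1.8 kcal/mol: this step lies inside that span. In eight of ten or more of these steps the class's median, added to the barrier at M06-2X/def2-TZVP, gave the barrier at ωB97M-V/def2-TZVP to within 0.3 kcal/mol: on a next step of the class computed alike allow for that much. For this step the sum is 16.3 kcal/mol and the barrier at ωB97M-V/def2-TZVP 16.3 kcal/mol: 0.0 kcal/mol apart, within the allowance; taken as it is, the barrier at M06-2X/def2-TZVP misses that at ωB97M-V/def2-TZVP by 1.5 kcal/mol; this step is itself among the 131 steps counted.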